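For the step `COC(OC)[C@H:1]([CH:3]=[CH2:9])[O:6][C:7](C)=[NH:2]>>COC(OC)/[CH:1]=[CH:3]/[CH2:9][NH:2][C:7](C)=[O:6]`, how high is the barrier at each of three levels of theory when all three are evaluated on one set of optimised structures?

N2-C9 has to be made and O6-C1 has to be broken. As drawn, from left to right, this step is a [3,3]-sigmatropic rearrangement of an allylic imidate to an amide (the Overman type). Reading the reactant along its chain, N2 is double-bonded to C7, C7 carries a methyl group and is joined to O6, O6 is joined to C1, and C1 is joined to C3, which is double-bonded to the terminal carbon C9. C1 also carries the carbon with two methoxy groups. The drawn product needs more than the two sigma bonds: C7-O6 rises to a double bond, N2-C7 drops to a single bond, C1-C3 rises to a double bond, and C3-C9 drops to a single bond. C1 is a stereocentre in the reactant and is none in the product, where the new double bond is drawn E. At the saddle point, the reacting atoms form a ring of six atoms, in the chair shape.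

The saddle point and the minima on both sides were optimised at B3LYP-D3(BJ)/def2-SVP in the gas phase. The other two levels are single points on those geometries: B3LYP-D3(BJ)/def2-TZVP keeps the functional and changes the basis set, and ωB97X-D/def2-SVP keeps the basis set and changes the functional. What does each change do to the barrier, in which direction, and by how much? And what does the reaction energy come to at each level?

For all that comes next, unless the sentence names something else, read every energy as electronic energy at B3LYP-D3(BJ)/def2-SVP in the gas phase and every barrier as measured from the reactant at its lowest located minimum. Take the basis set: from B3LYP-D3(BJ)/def2-SVP to B3LYP-D3(BJ)/def2-TZVP//B3LYP-D3(BJ)/def2-SVP the barrier, counted from the reactant at its lowest located minimum, falls by 1.2 kcal/mol; both barriers are in electronic energy in the gas phase. Now the functional: from B3LYP-D3(BJ)/def2-SVP to ωB97X-D/def2-SVP//B3LYP-D3(BJ)/def2-SVP the barrier, counted from the reactant at its lowest located minimum, rises by 6.4 kcal/mol; both barriers are in electronic energy in the gas phase. As for the barriers themselves, level after level on the same structures (the saddle point and the minima on both sides, from B3LYP-D3(BJ)/def2-SVP), the barrier in electronic energy above the reactant at its lowest located minimum in the gas phase reads 36.2 kcal/mol at B3LYP-D3(BJ)/def2-SVP, 35.0 kcal/mol at B3LYP-D3(BJ)/def2-TZVP and 42.6 kcal/mol at ωB97X-D/def2-SVP.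

Now the reaction energies, in the same order of levels. The calculation arrives at a -18.7 kcal/mol reaction energy in electronic energy between the reactant and the product, each at its lowest located minimum at B3LYP-D3(BJ)/def2-SVP in the gas phase. Beside it stands a -17.8 kcal/mol reaction energy in electronic energy between the reactant and the product, each at its lowest located minimum at B3LYP-D3(BJ)/def2-TZVP//B3LYP-D3(BJ)/def2-SVP in the gas phase. The third entry is a -19.9 kcal/mol reaction energy in electronic energy between the reactant and the product, each at its lowest located minimum at ωB97X-D/def2-SVP//B3LYP-D3(BJ)/def2-SVP in the gas phase.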